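Bonds to make and break, by atom label, starting from the drawing: `CC(=O)/[CH:8]=[N+:7](/C)[O-:3].CC(=O)[C:6]#[CH:1]>>CC(=O)[C@H:8]1[N:7](C)[O:3][CH:1]=[C:6]1C(C)=O`.

The step drawn here, read from left to right, is a 1,3-dipolar cycloaddition of a nitrone to an alkyne.

Two bonds form: C8-C6 and O3-C1. No bond breaks outright. C8-N7 drops to a single bond, and C6-C1 goes from a triple to a double bond. N7-O3 is drawn single on both sides of the arrow, so the drawing alone shows no change there.

Now the molecules. In the nitrone, the reacting atoms run in a chain: C8, N7, O3. C8 carries one hydrogen and an acetyl group and is double-bonded to N7. N7 carries a methyl group and the formal plus charge. O3 is bonded to N7 alone and carries the formal minus charge. Across C8-N7, the acetyl and methyl groups are drawn trans.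

The alkyne is a terminal one. C1 carries one hydrogen, C6 carries an acetyl group, and the triple bond joins the two. Each molecule therefore brings one acetyl group, and the two carbons that bear them, C8 and C6, are the pair being joined. The hydrogen-bearing alkyne end, C1, is the carbon that takes O3.

What is new in the product is a ring through C8, N7, O3, C1 and C6, with no formal charges left. The ring holds one carbon-carbon double bond, C6-C1, and the two acetyl groups sit on neighbouring ring atoms. C8 is now a stereocentre, drawn as a single enantiomer.

Both barriers count from the separated molecules, at B3LYP-D3(BJ)/def2-SVP in the gas phase, with geometries and harmonic frequencies of that level; in this class two molecules meet at the saddle point.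

Added here is the change in zero-point energy, the energy that a molecule's vibrations keep even at absolute zero.

This reaction's barrier: 2.8 kcal/mol in electronic energy, 3.9 kcal/mol with zero-point energy; the correction is +1.1 kcal/mol.

Four in five of 203 counted reactions of the class show a correction from +0.8 kcal/mol to +1.4 kcal/mol, median +1.1 kcal/mol.

What to try on a further reaction of the class: add 1.1 kcal/mol, allow a margin of 0.3 kcal/mol; at least four cases in five stayed inside that.

Here: 2.8 kcal/mol plus 1.1 kcal/mol makes 3.9 kcal/mol, against 3.9 kcal/mol computed: 0.0 kcal/mol apart, inside the margin.

How often such an estimate holds was counted on some computed cases of the class; for further cases it may hold less often.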